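Look at the two molecules as drawn, and start with the groups. In `N#C[C:9]1=[CH:3]C[CH:8]=[CH:2]1` a cyano group stands on C9, and C9 is the neighbour of C3. C3 and C8 are the two ring carbons that take new bonds. In `[CH2:7]=[CH:6]C#N` a second cyano group stands on C6, and C7 is the bare methylene end. Which bonds change? The new bonds are C3-C7 and C8-C6. C9-C2 rises to a double bond, while C3-C9, C2-C8 and C7-C6 each drop to a single bond. The transition state is endo, and its reacting atoms form a ring of six atoms. The step drawn here, read from left to right, is a Diels-Alder reaction.

What would you expect before any calculation? The forecaster reasoned that two partners with cyano groups would give a poorer frontier-orbital match. It thought the cyano group would make the diene electron-poor. The forecaster expected a barrier above that of the unsubstituted parent. It reasoned that the ring would lock the diene in a reactive planar shape. For the whole step, the forecaster reasoned that trading two pi bonds for two carbon-carbon single bonds should be strongly exothermic. It expected the new bridged skeleton to offset part of that gain. The forecaster judged the loss of cyano conjugation minor, since the group would stay on the remaining alkene.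

So how high is the saddle point? The level is ωB97M-V/def2-TZVP//B3LYP-D3(BJ)/def2-SVP in the gas phase and the energies are given in electronic energy, unless something else is named; a barrier is counted from the separated molecules. The calculation gives a 15.2 kcal/mol barrier in electronic energy above the separated molecules at ωB97M-V/def2-TZVP//B3LYP-D3(BJ)/def2-SVP in the gas phase. The blind forecast of 19.0 kcal/mol for the barrier in electronic energy above the separated molecules at ωB97M-V/def2-TZVP//B3LYP-D3(BJ)/def2-SVP in the gas phase was 3.8 kcal/mol too high. The step as a whole comes to a reaction energy of -31.3 kcal/mol in electronic energy between the separate, relaxed molecules of the two sides at ωB97M-V/def2-TZVP//B3LYP-D3(BJ)/def2-SVP in the gas phase. As for that overall energy, the blind forecast of -30.0 kcal/mol for the reaction energy in electronic energy between the separate, relaxed molecules of the two sides at ωB97M-V/def2-TZVP//B3LYP-D3(BJ)/def2-SVP in the gas phase was 1.3 kcal/mol too high, which counts as a hit.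

Is that one number "the barrier"? Change the kind of energy and you will see. Zero-point energy is the vibrational energy that a molecule retains even in its lowest vibrational state. Going from electronic energy to electronic energy with zero-point energy at B3LYP-D3(BJ)/def2-SVP in the gas phase raises the barrier, counted from the separated molecules, by 2.0 kcal/mol. With that term included, you get a 17.2 kcal/mol barrier in electronic energy with zero-point energy above the separated molecules at ωB97M-V/def2-TZVP//B3LYP-D3(BJ)/def2-SVP in the gas phase. Now take enthalpy. Going from electronic energy to enthalpy at B3LYP-D3(BJ)/def2-SVP in the gas phase raises the barrier, counted from the separated molecules, by 1.1 kcal/mol, and the calculation arrives at a 16.4 kcal/mol barrier in enthalpy above the separated molecules at ωB97M-V/def2-TZVP//B3LYP-D3(BJ)/def2-SVP in the gas phase. What about free energy? Going from electronic energy to free energy (harmonic, 1 atm) at B3LYP-D3(BJ)/def2-SVP in the gas phase raises the barrier, counted from the separated molecules, by 14.7 kcal/mol. That gives a 29.9 kcal/mol barrier in free energy (harmonic, 1 atm) above the separated molecules at ωB97M-V/def2-TZVP//B3LYP-D3(BJ)/def2-SVP in the gas phase. Treat the low modes differently and you have a 30.3 kcal/mol barrier in free energy (low modes after Grimme, 1 atm) above the separated molecules at ωB97M-V/def2-TZVP//B3LYP-D3(BJ)/def2-SVP in the gas phase. Change the standard state and the harmonic treatment yields a 28.0 kcal/mol barrier in free energy (harmonic, 1 M) above the separated molecules at ωB97M-V/def2-TZVP//B3LYP-D3(BJ)/def2-SVP in the gas phase. With both changes, you reach a 28.4 kcal/mol barrier in free energy (low modes after Grimme, 1 M) above the separated molecules at ωB97M-V/def2-TZVP//B3LYP-D3(BJ)/def2-SVP in the gas phase.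

Now keep the geometries and change the level. The barrier in electronic energy above the separated molecules in the gas phase, always with the saddle point and the minima on both sides as optimised at B3LYP-D3(BJ)/def2-SVP, comes to 9.3 kcal/mol at B3LYP-D3(BJ)/def2-SVP, 8.6 kcal/mol at B3LYP-D3(BJ)/6-31G(d), 9.1 kcal/mol at PBE0-D3(BJ)/def2-TZVP and 15.2 kcal/mol at ωB97M-V/def2-TZVP. Each shift is taken against the level of the geometry. Going from B3LYP-D3(BJ)/def2-SVP to B3LYP-D3(BJ)/6-31G(d)//B3LYP-D3(BJ)/def2-SVP, in electronic energy in the gas phase, moves the barrier, counted from the separated molecules, by 0.7 kcal/mol, which counts as about the same. Going from B3LYP-D3(BJ)/def2-SVP to PBE0-D3(BJ)/def2-TZVP//B3LYP-D3(BJ)/def2-SVP, in electronic energy in the gas phase, moves the barrier, counted from the separated molecules, by 0.2 kcal/mol, which counts as about the same.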